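I need the bonds that change in `COCc1cc[c:1]([O:3][C:8](SC)=[S:4])cc1>>COCc1cc[c:1]([S:4][C:8](SC)=[O:3])cc1`. C1-S4 forms. C1-O3 breaks. The ring carbon C1 holds O3 on the left side of the arrow and S4 on the right, and both of those atoms stay bonded to C8 on each side. C8 also keeps its methylthio group. O3-C8 rises to a double bond. C8-S4 drops to a single bond. The methoxymethyl group stands on the ring carbon across from C1, and it is drawn alike on both sides. C1, O3, C8 and S4 are the atoms I watch.

The step drawn here, read from left to right, is a 1,3 shift of an aryl group from oxygen to sulfur in O-aryl thiono compounds.

Now my questions. How high is the saddle point? From which zero do I count it? How far does the number move when I change the level or the medium? Where does the step end? I fix my convention before I touch an energy.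

What follows is electronic energy at ωB97M-V/def2-TZVP on geometries from B3LYP-D3(BJ)/def2-SVP in the gas phase, with each barrier counted from the reactant at its lowest located minimum, wherever nothing else is named.

I start with the height. The calculation gives a 42.2 kcal/mol barrier above the reactant at its lowest located minimum, in electronic energy at ωB97M-V/def2-TZVP//B3LYP-D3(BJ)/def2-SVP in the gas phase.

Now the zero. One molecule goes in, so I have no second partner and no complex of two to count from. The path does have a minimum at its reactant end, and I treat that as a starting point of its own. From there the path shows a 42.2 kcal/mol barrier above the minimum at the reactant end of the path, in electronic energy at ωB97M-V/def2-TZVP//B3LYP-D3(BJ)/def2-SVP in the gas phase.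

Next I turn to the level. I hold the geometries still and change the energy method alone.

With the saddle point and the minima on both sides kept as optimised at B3LYP-D3(BJ)/def2-SVP, the barrier in electronic energy above the reactant at its lowest located minimum in the gas phase comes to 40.8 kcal/mol at B3LYP-D3(BJ)/def2-SVP, 44.1 kcal/mol at M06-2X/6-311+G(d,p), 44.7 kcal/mol at M06-2X/def2-TZVP and 42.2 kcal/mol at ωB97M-V/def2-TZVP.

Now I measure against the level that made the geometries. I take one pairing at a time.

Set against B3LYP-D3(BJ)/def2-SVP, M06-2X/6-311+G(d,p)//B3LYP-D3(BJ)/def2-SVP raises the barrier, counted from the reactant at its lowest located minimum, by 3.3 kcal/mol; both barriers are in electronic energy in the gas phase.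

The second pairing comes next.

Set against B3LYP-D3(BJ)/def2-SVP, M06-2X/def2-TZVP//B3LYP-D3(BJ)/def2-SVP raises the barrier, counted from the reactant at its lowest located minimum, by 3.9 kcal/mol; both barriers are in electronic energy in the gas phase.

The medium comes last. I put a continuum around the molecule, one model at a time.

Going from the gas phase to the SMD (solvation model based on density) continuum model of acetonitrile at B3LYP-D3(BJ)/def2-SVP, in electronic energy, raises the barrier, counted from the reactant at its lowest located minimum, by 1.1 kcal/mol.

I move on to the other solvent.

Going from the gas phase to a conductor-like polarizable continuum model of toluene at B3LYP-D3(BJ)/def2-SVP, in electronic energy, moves the barrier, counted from the reactant at its lowest located minimum, by 0.5 kcal/mol: the two values count as about the same.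

I keep that solvent and change the model.

Going from the gas phase to the SMD (solvation model based on density) continuum model of toluene at B3LYP-D3(BJ)/def2-SVP, in electronic energy, moves the barrier, counted from the reactant at its lowest located minimum, by 0.6 kcal/mol: the two values count as about the same.

Where does the step lead? The product is `COCc1cc[c:1]([S:4][C:8](=[O:3])SC)cc1`, with C1 bonded to S4 and O3 double-bonded to C8.

The path shows a reaction energy of -13.2 kcal/mol between the minima at the two ends of the path, in electronic energy at B3LYP-D3(BJ)/def2-SVP in the gas phase.

The step has a reaction energy of -14.6 kcal/mol between the minima at the two ends of the path, in electronic energy at ωB97M-V/def2-TZVP//B3LYP-D3(BJ)/def2-SVP in the gas phase.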